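`C[C:3](=O)/[C:8](N)=[C:6](/N)[OH:4]`

Bonds to sort out in this step: C3-O4, C8-C3, C6-O4 and C6-C8, in the reaction `C[C:3](=O)/[C:8](N)=[C:6](/N)[OH:4]>>C[C:3](=O)[OH:4].N[C:6]#[C:8]N`. A carbon-oxygen bond forms, a carbon-carbon bond breaks, a carbon-oxygen bond breaks and a carbon-carbon double bond becomes a triple bond: this step and the other members of its class, steps that start from one molecule, taken from a public data set and computed anew, share this pattern of bonds. In the steps of one class the same bonds change and the same ones share an atom; the members have at most 10 non-hydrogen atoms.

The reactant is a single open-chain molecule built on the C6-C8 double bond. C8 carries an amino group and an acetyl group, and the carbonyl carbon of that acetyl group is C3. C6 carries the second amino group and a hydroxyl group, whose oxygen is O4. Note for later: C3 and O4 are not bonded as drawn, and the two alkene carbons stand between them. C3-O4 forms and C6-O4 breaks, so O4 changes partner from C6 to C3 and keeps its hydrogen. C8-C3 breaks, which separates the acetyl carbon from the alkene carbons. At the saddle point the reacting atoms C3, O4, C6 and C8 form a ring of four atoms. Two molecules come out: acetic acid, where C3 now bears O4 as the hydroxyl oxygen of a carboxylic acid group, and diaminoacetylene, where C6 and C8 share a triple bond and each bears one amino group and nothing else.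

Both barriers count from the minimum at the reactant end of the path, at B3LYP-D3(BJ)/def2-SVP in the gas phase, with geometries and harmonic frequencies of that level; in this class one molecule passes through the saddle point. To the electronic barrier is added the change in zero-point energy, the energy that a molecule's vibrations keep even at absolute zero. The electronic barrier of this step, 71.8 kcal/mol, becomes 69.4 kcal/mol with zero-point energy: the correction amounts to -2.4 kcal/mol. Over 78 counted steps of the class: a median correction of -3.4 kcal/mol, -4.2 kcal/mol to -2.4 kcal/mol for four in five; this step's correction lies at the upper end of that range. An estimate for a further step of the class: its electronic barrier with 3.4 kcal/mol taken off, give or take 1.0 kcal/mol; at least four counted steps in five bear that out. Here: 71.8 kcal/mol less 3.4 kcal/mol leaves 68.4 kcal/mol, against 69.4 kcal/mol computed: 1.0 kcal/mol apart, inside the margin.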